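Bonds to make and break, by label, in `C[C:4]([CH3:7])=[CH:8][N-:3][N+:10]#[C:2]c1ccccc1>>C[C:4](=[CH2:7])/[CH:8]=[N:3]\[N:10]=[CH:2]\c1ccccc1`: H7-C2 forms and H7-C7 breaks. The step drawn here, read from left to right, is a [1,6] shift of hydrogen from a methyl group, cis to the dipole on the far carbon of the vinyl group, to the nitrile carbon of an N-vinyl nitrile imine, giving an azine. This shift is one of two rival steps of this nitrile imine, and this calculation does not show it to beat the other, ring closure to a 4H-pyrazole. The reactant is neutral overall and carries two formal charges: N10 has the plus and N3 the minus. C2 is bonded to the phenyl ring and, by a triple bond, to N10, and it bears no hydrogen in the reactant. N3 is joined by single bonds to N10 and to C8. C8 bears one hydrogen and a double bond to C4. C4 carries two methyl groups, and one of them is C7, the carbon that holds H7. In the product, an azine, both formal charges are gone. C7 is now a methylene end, and C7-C4 rises to a double bond. C4-C8 drops to a single bond, and C8-N3 rises to a double bond. N10-C2, triple as drawn in the reactant, is a double bond in the product. C2 ends up bearing the former H7 beside the phenyl ring. A barrier is counted from the reactant at its lowest located minimum; one level serves throughout, B3LYP-D3(BJ)/def2-SVP, and the energies are electronic; the geometries are those optimised in the gas phase, and a solvent model enters by single-point energies on them. For this step a barrier of 21.4 kcal/mol in the gas phase stands beside one of 21.2 kcal/mol in a conductor-like polarizable continuum model of toluene; that makes a shift of -0.2 kcal/mol. With 99 steps of this class counted, eight of ten shifts lie from -0.5 kcal/mol to -0.1 kcal/mol, around a median of -0.3 kcal/mol; this step, itself counted, lies within that span. If a further step of this class is in question, to get the barrier in the conductor-like model of toluene, take 0.3 kcal/mol off the one in the gas phase, plus or minus 0.2 kcal/mol, the span's greatest distance from the median; such a margin leaves the continuum model's own error aside; the margin of this class is larger than half of its median shift (0.2 kcal/mol against 0.3 kcal/mol): in eight of ten counted steps the barrier shifts the same way, by -0.5 kcal/mol at one end and -0.1 kcal/mol at the other, so the class gives the direction and not the size. Taking this step as the case, 21.4 kcal/mol less 0.3 kcal/mol is 21.1 kcal/mol; the calculation in the conductor-like model of toluene gives 21.2 kcal/mol; the two lie 0.1 kcal/mol apart, inside the margin; with nothing taken off the gap would be 0.2 kcal/mol.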